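Take the six-membered ring of `C[C:1]1=[C:2](C=O)[CH2:4][N:7]=[N:9][CH2:6]1` and look at what sits around its reacting atoms. C1 carries a methyl group, C2 carries a formyl group, and C4 and C6 are methylene carbons, each bonded to one nitrogen of the N7-N9 double bond. Now put both sides next to each other: `C[C:1]1=[C:2](C=O)[CH2:4][N:7]=[N:9][CH2:6]1>>C[C:1]([C:2](C=O)=[CH2:4])=[CH2:6].[N:7]#[N:9]`. As drawn, from left to right, this step is a retro-Diels-Alder loss of dinitrogen from a 3,6-dihydropyridazine to a diene. What stands on the product side? Two molecules: the open-chain diene `[CH2:6]=[C:1](C)[C:2](=[CH2:4])C=O` and dinitrogen, `[N:7]#[N:9]`. Which bonds are gone? C4-N7 and C6-N9 break, and the ring opens. Which bonds are new? Every bonded pair on the right is already bonded on the left, and the new feature is the order of those bonds. C4-C2 rises to a double bond, and C1-C6 rises to a double bond as well. N9-N7 rises to a triple bond, while C2-C1 drops to a single bond. On the right, C4 and C6 are the two methylene ends of the diene, with C1 and C2 as its inner carbons.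

Each reaction energy is the difference between the separate, relaxed molecules of the two sides: what the product side has, less what the reactant side has; the class is one in which one molecule becomes two; the level is B3LYP-D3(BJ)/def2-SVP in the gas phase, for geometries and harmonic frequencies too. This step's reaction energy is -27.7 kcal/mol in electronic energy and -31.5 kcal/mol with zero-point energy: a correction of -3.8 kcal/mol. Every vibration keeps some energy even at absolute zero, its zero-point energy; two molecules made from one have fewer vibrations together than the one had. Leaving the class aside and counting all 8,144 computed steps in which one molecule becomes two, none larger than 24 non-hydrogen atoms, the corrections centre on a median of -3.8 kcal/mol, with four in five between -5.0 kcal/mol and -2.4 kcal/mol; a step of an unknown class can go by this: take 3.8 kcal/mol off its electronic reaction energy, give or take 1.4 kcal/mol. For the 345 steps counted in this class alone the correction has a median of -4.0 kcal/mol and spans -4.3 kcal/mol to -3.7 kcal/mol in four cases of five; this step lies inside that range. On a further step of the class the estimate of the reaction energy with zero-point energy is its electronic reaction energy less 4.0 kcal/mol, give or take 0.3 kcal/mol (how far that range reaches from its median); such a margin covers the correction alone and says nothing of how accurate either reaction energy is. On this step the rule by the count of molecules gives -31.5 kcal/mol, which is the computed value to the tenth. By the class's median, -27.7 kcal/mol less 4.0 kcal/mol, the estimate for this step is -31.7 kcal/mol: a gap of 0.2 kcal/mol to the computed -31.5 kcal/mol, inside the class's margin of 0.3 kcal/mol; the nearer estimate is the coarser one. This step's electronic reaction energy is better taken from ωB97M-V/def2-TZVP, which on the same geometries gives -33.4 kcal/mol.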